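A: The forecaster's first thought began with this drawing: `Fc1ccccc1[C:6]1=[C:9](C(F)(F)F)[CH2:1][N:4]=[N:8][CH2:2]1>>Fc1ccccc1[C:6]([C:9](C(F)(F)F)=[CH2:1])=[CH2:2].[N:4]#[N:8]`. The step drawn here, read from left to right, is a retro-Diels-Alder loss of dinitrogen from a 3,6-dihydropyridazine to a diene.

B: What can anyone read off the drawing before any reasoning starts?

A: The ring has six atoms, in the order C6, C9, C1, N4, N8, C2. The carbon atoms C6 and C9 share a double bond, and the nitrogen atoms N4 and N8 share another. C6 bears the fluorophenyl group and C9 bears the trifluoromethyl group. C1 and C2 are the two methylene carbons.

B: Which breaking bond stands nearer which group?

A: C1 is joined to C9 and to N4, so C1-N4 lies on the trifluoromethyl side of the ring. C2 is joined to C6 and to N8, so C2-N8 lies on the fluorophenyl side. Neither group is attached to C1 or C2.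

B: And what changes in the drawing?

A: C1-N4 and C2-N8 break, and the two nitrogen atoms leave as dinitrogen. C1-C9 rises to a double bond, C6-C2 rises to a double bond, and C9-C6 drops to a single bond. The product carries both groups on the internal carbons of its diene, with C1 and C2 as the methylene ends.

B: What did the forecaster build on that?

A: The forecaster reasoned that the triple bond of dinitrogen and the conjugated diene would make this loss strongly exothermic. It thought the aryl group would add a further push toward the product. It concluded that such a step should pass through an early transition state.

B: What should that mean for the two breaking bonds?

A: The forecaster pictured C1-N4 and C2-N8 stretched well past a normal single-bond length at that point.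

B: Both alike?

A: The forecaster argued that groups on C6 and C9 should cause no strong imbalance between the two bonds. It expected C1-N4 to be slightly longer than C2-N8 on account of the trifluoromethyl group.

B: And the height of the barrier?

A: The forecaster guessed one figure for it from this class of extrusion.

B: Let us take the calculation item by item, geometry to begin with. Where does the path start?

A: The optimised reactant has a C1-N4 distance of 1.50 Å at the reactant end of the path and a C2-N8 distance of 1.50 Å.

B: And the saddle point, on the trifluoromethyl side?

A: There the structure shows a C1-N4 distance of 1.81 Å at the transition state. The forecast of 2.18 Å for C1-N4 came out 0.37 Å too long.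

B: The fluorophenyl side?

A: Here the structure shows a C2-N8 distance of 1.85 Å. The forecast of 2.13 Å for C2-N8 came out 0.28 Å too long.

B: How do the two compare?

A: C1-N4 at the transition state, 1.81 Å, is shorter than C2-N8, 1.85 Å.

B: How far have those bonds come at the saddle point?

A: By bond order is meant the Wiberg bond order in the IAO basis, by charge the IAO charge, at B3LYP-D3(BJ)/def2-SVP. The structure carries a bond order of 0.59 for C1-N4 at the transition state and a bond order of 0.57 for C2-N8. C1-N4 stands at 38% of its change in bond order, and C2-N8 stands at 41% of its change in bond order. The two breaking bonds have made 40% of their change in bond order on average. At the transition state, C2-N8 and C1-N4 are about equally far along. The blind forecast that the transition state would be early holds: the transition state is early.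

B: What about the other bonds of the ring?

A: The carbon chain has a bond order of 1.27 for C1-C9 at the transition state, a bond order of 1.29 for C6-C2 and a bond order of 1.47 for C9-C6. The nitrogen pair stands at a bond order of 2.37 for N8-N4. Along the path the bonds change in one stage.

B: Do the nitrogen atoms show anything in their charges?

A: The reactant has -0.09 e on N4 at the reactant end of the path and -0.09 e on N8. The saddle point has -0.05 e on N4 at the transition state and -0.05 e on N8.

B: Now the energies. On what footing do they stand?

A: Unless something else is named, an energy here is an electronic energy with zero-point energy at ωB97M-V/def2-TZVP on geometries from B3LYP-D3(BJ)/def2-SVP in the gas phase, and a barrier is counted from the reactant at its lowest located minimum.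

B: Where does the step end?

A: Between the two sides stands a reaction energy of -39.2 kcal/mol in electronic energy with zero-point energy between the separate, relaxed molecules of the two sides at ωB97M-V/def2-TZVP//B3LYP-D3(BJ)/def2-SVP in the gas phase.

B: What does a continuum medium do to the climb?

A: Going from the gas phase to the SMD (solvation model based on density) continuum model of acetonitrile at B3LYP-D3(BJ)/def2-SVP, in electronic energy, raises the barrier, counted from the reactant at its lowest located minimum, by 1.9 kcal/mol. Going from the gas phase to the SMD (solvation model based on density) continuum model of toluene at B3LYP-D3(BJ)/def2-SVP, in electronic energy, raises the barrier, counted from the reactant at its lowest located minimum, by 1.3 kcal/mol.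

B: And the barrier itself, across the methods?

A: Keeping the structures of the saddle point and of the minima on both sides as B3LYP-D3(BJ)/def2-SVP gave them, the barrier in electronic energy with zero-point energy above the reactant at its lowest located minimum in the gas phase is 10.0 kcal/mol at B3LYP-D3(BJ)/def2-SVP, 9.8 kcal/mol at B3LYP/6-31G(d), 11.1 kcal/mol at M06-2X/6-311+G(d,p), 13.1 kcal/mol at ωB97X-D/6-311+G(d,p) and 12.0 kcal/mol at ωB97M-V/def2-TZVP. The blind forecast of 30.0 kcal/mol for the barrier in electronic energy with zero-point energy above the reactant at its lowest located minimum at ωB97M-V/def2-TZVP//B3LYP-D3(BJ)/def2-SVP in the gas phase came out 18.0 kcal/mol too high.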